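At the reactant end of the path, two separate molecules stand as drawn, and no bond between them exists yet. The reaction as drawn runs `O=[C:4]=[C:9](F)F.FC(F)[C:5]#[CH:7]>>O=[C:4]1[C:9](F)(F)[CH:7]=[C:5]1C(F)F`. As drawn, from left to right, this step is a [2+2] cycloaddition of a ketene with an alkyne to a cyclobutenone. In the ketene, C4 carries the oxygen atom and is doubly bonded to C9, and C9 bears two fluorine atoms. In the alkyne, C5 and C7 are joined by a triple bond; C7 bears the hydrogen atom, and C5 bears the difluoromethyl group. On the product side, the difluoromethyl group stands on C5, C7 keeps its hydrogen atom, and the two fluorine atoms stay on C9. There, C4 is a carbonyl carbon bonded to C9 and C5, while C9 is a saturated carbon bonded to C4 and C7. Two bonds form: C9-C7 joins the fluorinated carbon to the hydrogen-bearing end of the alkyne, and C4-C5 joins the carbon that carries the oxygen atom to the end that carries the difluoromethyl group. C9-C4 drops to a single bond, and C5-C7 drops to a double bond. The molecule on the right of the arrow holds a four-membered ring. Each of the carbons C4, C5, C7 and C9 ends up in that ring. Two matters remain open: where the transition state stands, and how the changes in the two new bonds are ordered.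

The bond orders are of Wiberg's kind, in the IAO basis. Here the level is B3LYP-D3(BJ)/def2-SVP in the gas phase, energies are told in electronic energy and a barrier is measured from the complex of the two partners, save where something else is named. Where does the transition state lie? 15% of the stretch of the path in which the bonds change lies before the transition state. The two forming bonds have made 22% of their change in bond order at the transition state, on average: by that measure (under 40% early, over 60% late) it is early; where it lies on the way, in per cent of the stretch, is another measure. The atoms to look at are C4 and C5, and C9 and C7. 15% of the way along the stretch of the path in which the bonds change, the electronic energy at B3LYP-D3(BJ)/def2-SVP in the gas phase lies 10.8 kcal/mol above the complex of the two partners; C9-C7 measures 2.81 Å (bond order 0.10), C4-C5 measures 1.96 Å (0.34). The computed climb comes out as a barrier of 10.8 kcal/mol above the complex of the two partners, in electronic energy at B3LYP-D3(BJ)/def2-SVP in the gas phase. Beside it stands a barrier of 14.0 kcal/mol above the complex of the two partners, in electronic energy at ωB97M-V/def2-TZVP//B3LYP-D3(BJ)/def2-SVP in the gas phase.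

Which of the two new bonds has come further at the transition state? At the transition state, C9-C7 is less advanced than C4-C5. Do the two bonds change together or one after the other? Along the path C9-C7 lags behind C4-C5. C4-C5 is half changed at 20% of the stretch of the path in which the bonds change, and C9-C7 is half changed at 63% of that stretch. The path runs in two stages through a single transition state, with no minimum between them.

The atoms to look at next are C9 and C7. 76% of the way along the stretch of the path in which the bonds change, the electronic energy at B3LYP-D3(BJ)/def2-SVP in the gas phase lies 10.4 kcal/mol below the complex of the two partners; C9-C7 measures 2.07 Å (bond order 0.63), C4-C5 measures 1.51 Å (0.90). From the point at 76% of that stretch the energy has 57.9 kcal/mol yet to fall to the minimum at the product end of the path. The calculation gives a -68.3 kcal/mol reaction energy between the minima at the two ends of the path, in electronic energy at B3LYP-D3(BJ)/def2-SVP in the gas phase.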